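The question is what the barrier of the step below amounts to, and how its figure depends on the starting point of the count and on the level of theory.

In the diene `FC(F)(F)[C:3]([CH:1]=[CH2:7])=[CH2:6]` the four-carbon chain runs C7, C1, C3, C6, and the trifluoromethyl group sits on the inner carbon C3, right next to the end carbon C6. The other end carbon, C7, has only C1 as its carbon neighbour. In `CCC(=O)/[CH:8]=[CH:5]/C` the double bond joins C8 and C5: a propanoyl group sits on C8 and a methyl group on C5. The two molecules combine to give `CCC(=O)[C@H:8]1[CH2:7][CH:1]=[C:3](C(F)(F)F)[CH2:6][C@@H:5]1C`. As drawn, from left to right, this step is a Diels-Alder reaction.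

Reading the drawing, C7-C8 forms and C6-C5 forms, and these two new bonds close a six-membered ring. C7-C1, C3-C6 and C8-C5 each drop to a single bond, and C1-C3 rises to a double bond. The transition state of this path is endo, and its reacting atoms form a ring of six atoms.

How high does that saddle point lie, where does the count begin, and what happens to the figure at other levels? Unless something else is named, an energy here is an electronic energy at ωB97M-V/def2-TZVP on geometries from B3LYP-D3(BJ)/def2-SVP in the gas phase and a barrier is counted from the separated molecules. For this saddle point the calculation finds a barrier that comes to 16.4 kcal/mol in electronic energy above the separated molecules at ωB97M-V/def2-TZVP//B3LYP-D3(BJ)/def2-SVP in the gas phase.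

The separated molecules are one possible start, and the complex of the two partners at the reactant end of the path is another. The same saddle point also has a barrier that comes to 19.5 kcal/mol in electronic energy above the complex of the two partners at ωB97M-V/def2-TZVP//B3LYP-D3(BJ)/def2-SVP in the gas phase. For the distance between these two zeros at the level of the geometries, counted from the complex of the two partners the barrier in electronic energy at B3LYP-D3(BJ)/def2-SVP in the gas phase is 4.9 kcal/mol higher than counted from the separated molecules. Keep basis-set superposition in mind: with a double-zeta basis, partners that sit close use each other's basis functions, so the complex and the saddle point both come out a few kcal/mol too low relative to the separated molecules.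

Now the level of theory, with the structures kept as they are. The barrier in electronic energy above the separated molecules in the gas phase, always with the saddle point and the minima on both sides as optimised at B3LYP-D3(BJ)/def2-SVP, comes to 9.5 kcal/mol at B3LYP-D3(BJ)/def2-SVP, 12.3 kcal/mol at M06-2X/6-31G(d), 7.9 kcal/mol at PBE0-D3(BJ)/def2-SVP, 11.2 kcal/mol at PBE0-D3(BJ)/def2-TZVP and 16.4 kcal/mol at ωB97M-V/def2-TZVP. Each of the other levels can also be read as a shift from the level of the geometries. With B3LYP-D3(BJ)/def2-SVP as the reference, M06-2X/6-31G(d)//B3LYP-D3(BJ)/def2-SVP gives a barrier, counted from the separated molecules, that is 2.8 kcal/mol higher, in electronic energy in the gas phase. In the same comparison, with B3LYP-D3(BJ)/def2-SVP as the reference, PBE0-D3(BJ)/def2-SVP//B3LYP-D3(BJ)/def2-SVP gives a barrier, counted from the separated molecules, that is 1.6 kcal/mol lower, in electronic energy in the gas phase. Likewise, with B3LYP-D3(BJ)/def2-SVP as the reference, PBE0-D3(BJ)/def2-TZVP//B3LYP-D3(BJ)/def2-SVP gives a barrier, counted from the separated molecules, that is 1.7 kcal/mol higher, in electronic energy in the gas phase.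

Where does the step lead? The path closes with a reaction energy of -41.6 kcal/mol in electronic energy between the minima at the two ends of the path at B3LYP-D3(BJ)/def2-SVP in the gas phase. The step also ends on a reaction energy of -45.0 kcal/mol in electronic energy between the minima at the two ends of the path at ωB97M-V/def2-TZVP//B3LYP-D3(BJ)/def2-SVP in the gas phase.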